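What number does "the barrier" of this step stand for, when one saddle point can be quoted in several ways?

Reading `C[C:5](C)=[S+:7][O-:8].C[C:9]#[C:4]c1cccc(C#N)c1>>C[C:5]1(C)[S:7][O:8][C:9](C)=[C:4]1c1cccc(C#N)c1`, C5 bears two methyl groups and a double bond to S7, which carries the formal positive charge and is bonded to O8, the atom with the formal negative charge. On the other partner the triple bond runs from C9, which bears a methyl group, to C4, which bears a benzene ring with a cyano group in the meta position. Two bonds form, C5-C4 and O8-C9, while C5-S7 drops to a single bond and C4-C9 to a double bond. The product has a ring of five atoms: C5, S7, O8, C9 and C4. The step drawn here, read from left to right, is a 1,3-dipolar cycloaddition of a sulfine (a thiocarbonyl oxide) to an alkyne.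

How high does the saddle point between these two ends stand? Which kind of energy is quoted, and from which zero is it counted?

For the answer, energies are given in electronic energy at ωB97M-V/def2-TZVP//B3LYP-D3(BJ)/def2-SVP in the gas phase, unless something else is named, and a barrier is counted from the separated molecules. On this convention the calculation gives a 22.6 kcal/mol barrier in electronic energy above the separated molecules at ωB97M-V/def2-TZVP//B3LYP-D3(BJ)/def2-SVP in the gas phase. With zero-point energy included, next comes a 23.6 kcal/mol barrier in electronic energy with zero-point energy above the separated molecules at ωB97M-V/def2-TZVP//B3LYP-D3(BJ)/def2-SVP in the gas phase. In enthalpy the same saddle point stands at a 22.9 kcal/mol barrier in enthalpy above the separated molecules at ωB97M-V/def2-TZVP//B3LYP-D3(BJ)/def2-SVP in the gas phase.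

The free energy of activation is the difference in Gibbs free energy between the transition state and the reactants in their standard state, the quantity that enters the rate of the step.

In free energy the computed value is a 38.3 kcal/mol barrier in free energy (harmonic, 1 atm) above the separated molecules at ωB97M-V/def2-TZVP//B3LYP-D3(BJ)/def2-SVP in the gas phase. Treating the low modes after Grimme gives a 38.4 kcal/mol barrier in free energy (low modes after Grimme, 1 atm) above the separated molecules at ωB97M-V/def2-TZVP//B3LYP-D3(BJ)/def2-SVP in the gas phase. Changing the standard state gives a 36.4 kcal/mol barrier in free energy (harmonic, 1 M) above the separated molecules at ωB97M-V/def2-TZVP//B3LYP-D3(BJ)/def2-SVP in the gas phase. With both the new standard state and the low-mode treatment, the figure is a 36.5 kcal/mol barrier in free energy (low modes after Grimme, 1 M) above the separated molecules at ωB97M-V/def2-TZVP//B3LYP-D3(BJ)/def2-SVP in the gas phase.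

From where else can the count begin? The same saddle point has a 30.6 kcal/mol barrier in electronic energy above the complex of the two partners at ωB97M-V/def2-TZVP//B3LYP-D3(BJ)/def2-SVP in the gas phase. In free energy with the same standard state, the calculation gives a 33.6 kcal/mol barrier in free energy (harmonic, 1 M) above the complex of the two partners at ωB97M-V/def2-TZVP//B3LYP-D3(BJ)/def2-SVP in the gas phase.

How far apart do the two zeros lie? Counted from the complex of the two partners the barrier in electronic energy at B3LYP-D3(BJ)/def2-SVP in the gas phase is 11.1 kcal/mol higher than counted from the separated molecules. Keep basis-set superposition in mind: with a double-zeta basis, partners that sit close use each other's basis functions, so the complex and the saddle point both come out a few kcal/mol too low relative to the separated molecules.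

Where does the step lead once the saddle point is passed? The step has a reaction energy in electronic energy between the minima at the two ends of the path at B3LYP-D3(BJ)/def2-SVP in the gas phase that comes to -44.9 kcal/mol. It also has a reaction energy in electronic energy between the minima at the two ends of the path at ωB97M-V/def2-TZVP//B3LYP-D3(BJ)/def2-SVP in the gas phase that comes to -38.9 kcal/mol.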